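A: Start from the reactant as drawn, `C=[C:2](C(C)=O)[N+:4]#[C-:7]`. C2 is one end of a carbon-carbon double bond whose other end is a terminal methylene. C2 also bears an acetyl group and the isocyano group, attached through N4. N4 has the formal positive charge, and the terminal carbon C7 has the formal negative charge.

B: And the product?

A: `C=[C:2](C(C)=O)[C:7]#[N:4]`. The methylene end and the acetyl group sit where they were. The two-atom unit is turned round: C7 is now the atom on C2, and N4 is the terminal one. The formal charges are gone.

B: Then the list of bonds is short. Which ones change?

A: C2-N4 breaks and C2-C7 forms, in the same step. The triple bond between N4 and C7 is drawn triple on both sides.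

B: One saddle point, then, between two minima. Where were those geometries found?

A: All three were optimised at B3LYP-D3(BJ)/def2-SVP, in the gas phase. Each other level is a single point on those structures.

B: Before any energy, state the convention.

A: Here it is: barriers are counted from the minimum at the reactant end of the path; unless something else is named they are given in electronic energy, in the gas phase, at B3LYP-D3(BJ)/def2-SVP.

B: How high is the barrier at the geometry's own level, and what do the other three levels make of the same stationary points?

A: Taking the levels by name, with the saddle point and the minima on both sides kept as optimised at B3LYP-D3(BJ)/def2-SVP, the barrier in electronic energy above the minimum at the reactant end of the path in the gas phase comes to 41.7 kcal/mol at B3LYP-D3(BJ)/def2-SVP, 41.4 kcal/mol at B3LYP/def2-SVP, 37.1 kcal/mol at M06-2X/def2-TZVP and 36.2 kcal/mol at ωB97M-V/def2-TZVP.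

B: The reaction energy next. What does the geometry's own level give?

A: The calculation finds a reaction energy in electronic energy between the minima at the two ends of the path at B3LYP-D3(BJ)/def2-SVP in the gas phase that comes to -18.8 kcal/mol.

B: And with the dispersion term left out?

A: That single point yields a reaction energy in electronic energy between the minima at the two ends of the path at B3LYP/def2-SVP//B3LYP-D3(BJ)/def2-SVP in the gas phase that comes to -19.1 kcal/mol.

B: The two levels with the other basis set?

A: One of them has a reaction energy in electronic energy between the minima at the two ends of the path at M06-2X/def2-TZVP//B3LYP-D3(BJ)/def2-SVP in the gas phase that comes to -19.0 kcal/mol. The remaining one has a reaction energy in electronic energy between the minima at the two ends of the path at ωB97M-V/def2-TZVP//B3LYP-D3(BJ)/def2-SVP in the gas phase that comes to -19.5 kcal/mol.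

B: Now the barrier shifts against the geometry's own level, in the same order. What does the dispersion term do by itself?

A: For this saddle point, at B3LYP-D3(BJ)/def2-SVP, in electronic energy, the D3(BJ) dispersion term moves the barrier, counted from the minimum at the reactant end of the path, by 0.3 kcal/mol, which counts as about the same.

B: Which way does the next level go, and by how much?

A: Computed on the same structures, in electronic energy in the gas phase, the change from B3LYP-D3(BJ)/def2-SVP to M06-2X/def2-TZVP//B3LYP-D3(BJ)/def2-SVP lowers the barrier, counted from the minimum at the reactant end of the path, by 4.5 kcal/mol.

B: And the final one?

A: For that one, in electronic energy in the gas phase, the change from B3LYP-D3(BJ)/def2-SVP to ωB97M-V/def2-TZVP//B3LYP-D3(BJ)/def2-SVP lowers the barrier, counted from the minimum at the reactant end of the path, by 5.4 kcal/mol.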